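`CCOC(=O)C[N:5](C)C.N#C[CH2:4][Br:1]`

Note to self: read the structures before anything else. N5 carries two methyl groups and a methylene that leads on to an ethyl ester, so one carbon separates N5 from the ester carbonyl carbon. C4 is a methylene end bearing Br1 and the cyano group. The reaction as drawn: `CCOC(=O)C[N:5](C)C.N#C[CH2:4][Br:1]>>CCOC(=O)C[N+:5](C)(C)[CH2:4]C#N.[Br-:1]`. N5-C4 forms and C4-Br1 breaks. Neither reactant has a formal charge, while the product side has a positive nitrogen at N5 and a free bromide. As drawn, from left to right, this step is a Menshutkin reaction (an amine with an alkyl halide).

The forecaster reasoned that the ester group would draw some density from the nitrogen lone pair, so the amine should be somewhat less nucleophilic than a plain trialkylamine. Bromide was expected to be a good leaving group, and the cyano group was expected to activate the carbon under attack. A polar medium should help as well, since charge would separate on the way to the ions. The forecaster concluded that these three influences would fix the height of the barrier. The forecaster assumed a backside attack through a single transition state with no intermediate, so the path should run in one stage. The cyano group was expected to let the breaking bond run somewhat ahead, so C4-Br1 should change before N5-C4. The forecaster judged that the transition state should be central.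

Now the path. Energies are given in electronic energy at B3LYP-D3(BJ)/ma-def2-SVP (with p functions on hydrogen) in a conductor-like polarizable continuum model of acetonitrile, unless something else is named, and a barrier is counted from the complex of the two partners; the geometries were optimised in that medium too. By bond order is meant the Wiberg bond order in the IAO basis. The atoms to watch are N5, C4 and Br1. 3% into the stretch of the path in which the bonds change, the electronic energy at B3LYP-D3(BJ)/ma-def2-SVP (with p functions on hydrogen) in a conductor-like polarizable continuum model of acetonitrile stands at 2.5 kcal/mol above the complex of the two partners; N5-C4 is 2.61 Å long (bond order 0.06), C4-Br1 is 2.07 Å long (0.86).

Where does the transition state lie? The transition state comes at 42% of the stretch of the path in which the bonds change. On its position by bond order: the blind forecast that the transition state would be central holds: the two forming and breaking bonds have made 40% of their change in bond order at the transition state, on average: by that measure (under 40% early, over 60% late) it is central; where it lies on the way, in per cent of the stretch, is another measure.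

And the sequence of the two bonds? The blind forecast that C4-Br1 would change before N5-C4 along the path has the numbers leaning in its favour: the bond orders at the transition state put C4-Br1 ahead, though the lead is not wide enough on every measure for a firm call. The forecast that the path would run in one stage holds: along the path the bonds change in one stage.

How high is the climb? The calculation finds a 16.2 kcal/mol barrier in electronic energy above the complex of the two partners at ωB97M-V/def2-TZVP//B3LYP-D3(BJ)/ma-def2-SVP (with p functions on hydrogen) in a conductor-like polarizable continuum model of acetonitrile. The path's own figure is a 9.4 kcal/mol barrier in electronic energy above the complex of the two partners at B3LYP-D3(BJ)/ma-def2-SVP (with p functions on hydrogen) in a conductor-like polarizable continuum model of acetonitrile. The blind forecast of 15.0 kcal/mol for the barrier in electronic energy above the complex of the two partners at B3LYP-D3(BJ)/ma-def2-SVP (with p functions on hydrogen) in a conductor-like polarizable continuum model of acetonitrile came out 5.6 kcal/mol too high.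

Around C4 at the saddle point, 42% into the stretch of the path in which the bonds change, the electronic energy at B3LYP-D3(BJ)/ma-def2-SVP (with p functions on hydrogen) in a conductor-like polarizable continuum model of acetonitrile stands at 9.4 kcal/mol above the complex of the two partners; N5-C4 is 2.22 Å long (bond order 0.32), C4-Br1 is 2.43 Å long (0.50). At 42% of that stretch the path is not yet at its end: the energy there lies 29.8 kcal/mol above the minimum at the product end of the path. The calculation gives a reaction energy of -20.4 kcal/mol in electronic energy between the minima at the two ends of the path at B3LYP-D3(BJ)/ma-def2-SVP (with p functions on hydrogen) in a conductor-like polarizable continuum model of acetonitrile.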